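The forecaster pictured a carbamoyl carbon that would slide from nitrogen to oxygen within one molecule. What do the drawn structures allow one to say before any number is known? The reactant is `C[C:6](=[O:1])[N:8](C)[C:4](N)=O` and the product is `C/[N:8]=[C:6](\C)[O:1][C:4](N)=O`. In the reactant C4 is bonded to N8, and N8 is bonded to C6, which carries O1 as a carbonyl oxygen. In the product C4 hangs on O1. The bond C4-O1 forms. The bond N8-C4 breaks. N8-C6 rises to a double bond, and C6-O1 drops to a single bond. O1, C6, N8 and C4 are linked in a chain, so the reacting atoms close into a ring of four atoms at the transition state.

How high would such a ring sit? The forecaster reasoned that a four-membered cyclic transfer would hold its forming and breaking bonds away from their ideal geometry, so that the barrier should be high. The forecaster argued that the amino group on C4 would feed into its carbonyl and make C4 a poorer target for O1, which should push the barrier up further. The forecaster thought that the two methyl groups would be spectators.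

Where along the path would the saddle point lie? The forecaster reasoned that the imide arrangement would be the more stable end and the imidate the less stable one. An energetically costly step, it reasoned, should have a transition state shifted toward the product. The forecaster expected the new bond to oxygen to be fairly well formed and the old bond to nitrogen to be stretched but still present. Its guess for the position was late.

What has to be known to test this? To begin with, the geometry of the saddle point. The calculation gives 1.76 Å for C4-O1 and 1.92 Å for N8-C4 at the transition state. For scale, the breaking bond starts from an N8-C4 distance of 1.45 Å at the reactant end of the path, and the forming bond ends at a C4-O1 distance of 1.37 Å at the product end of the path. Is the stationary point a true saddle? The frequency analysis gives a single imaginary frequency of 441i cm-1.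

Distances alone say nothing about how much bonding is left. A word on definitions is needed here: by bond order is meant the Wiberg bond order in the IAO basis, by charge the IAO charge, at B3LYP-D3(BJ)/def2-SVP. The calculation gives C4-O1 with a bond order of 0.47 at the transition state and N8-C4 with a bond order of 0.39. On the scale of the whole change, C4-O1 has covered 47% of the way to its product bond order, and N8-C4 has covered 61% of the way to its product bond order. The position of the saddle point rests on one figure: on average the two forming and breaking bonds stand at 54% of their change in bond order. Does C4 change its charge on the way? The calculation gives a charge of 0.49 e on C4 at the reactant end of the path and then a charge of 0.56 e on C4 at the transition state.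

Now the energies, and with them the question of what is being counted: unless something else is named, an energy here is an electronic energy at ωB97M-V/def2-TZVP on geometries from B3LYP-D3(BJ)/def2-SVP in the gas phase, and a barrier is counted from the minimum at the reactant end of the path. How much does the answer depend on the functional? In the calculation, the same saddle point gives a barrier in electronic energy above the minimum at the reactant end of the path in the gas phase of 49.6 kcal/mol at B3LYP-D3(BJ)/def2-SVP, 49.8 kcal/mol at M06-2X/def2-TZVP and 47.7 kcal/mol at ωB97M-V/def2-TZVP. What separates the two ends of the path? The calculation gives a reaction energy of 21.0 kcal/mol in electronic energy between the minima at the two ends of the path at ωB97M-V/def2-TZVP//B3LYP-D3(BJ)/def2-SVP in the gas phase.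

The four guesses can now be taken in turn. On the forming bond, the blind forecast of 1.80 Å for C4-O1 at the transition state came out 0.04 Å too long, which counts as a hit. On the breaking bond, the forecast of 1.85 Å for N8-C4 came out 0.07 Å too short, which counts as a hit. On the position along the path, the blind forecast that the transition state would be late does not hold: the transition state is central. On the height of the climb, the blind forecast of 41.0 kcal/mol for the barrier in electronic energy above the minimum at the reactant end of the path at ωB97M-V/def2-TZVP//B3LYP-D3(BJ)/def2-SVP in the gas phase came out 6.7 kcal/mol too low.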